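`CC(C)(C)[C:8](=[O:3])[CH-:6][N+:7]#[C:2]c1cccc(Cl)c1`

A tert-butyl group sits on C8, the carbonyl carbon, whose oxygen is O3. Next to C8 stands C6, which carries one hydrogen and the formal negative charge. C6 is joined to N7, which carries the formal positive charge and a triple bond to C2, and C2 bears a chlorophenyl ring. Which atoms end up joined? The reaction as drawn settles that: `CC(C)(C)[C:8](=[O:3])[CH-:6][N+:7]#[C:2]c1cccc(Cl)c1>>CC(C)(C)[c:8]1[o:3][c:2](-c2cccc(Cl)c2)[n:7][cH:6]1`.

As drawn, from left to right, this step is a ring closure of a C-acyl nitrile ylide to an oxazole.

What changes in the drawing? The carbonyl oxygen closes onto C2, and C2-O3 is the new bond. The product has a five-membered ring of C8, O3, C2, N7 and C6. In that ring C8-O3 drops to a single bond, C2-N7 drops from a triple to a double bond and C6-C8 rises to a double bond.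

Where does the energy of this closure come from? The saddle point and the minima on both sides were optimised at B3LYP-D3(BJ)/def2-SVP in gas phase, and each other level here is a single point on those geometries. Two questions stay open. What does each other level do to the barrier, and how high is that barrier at each level? For the energies to come, unless the sentence names something else, read every energy as electronic energy at B3LYP-D3(BJ)/def2-SVP in the gas phase and every barrier as measured from the reactant at its lowest located minimum.

Of the three other levels, the first differs from the geometry's own in its basis set alone. In electronic energy in the gas phase, the change from B3LYP-D3(BJ)/def2-SVP to B3LYP-D3(BJ)/6-31G(d)//B3LYP-D3(BJ)/def2-SVP moves the barrier, counted from the reactant at its lowest located minimum, by 0.7 kcal/mol: the two values count as about the same.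

The remaining two carry another functional, each with a basis set of its own. For the first of them, in electronic energy in the gas phase, the change from B3LYP-D3(BJ)/def2-SVP to M06-2X/6-311+G(d,p)//B3LYP-D3(BJ)/def2-SVP moves the barrier, counted from the reactant at its lowest located minimum, by 1.0 kcal/mol: the two values count as about the same. For the second, in electronic energy in the gas phase, the change from B3LYP-D3(BJ)/def2-SVP to M06-2X/def2-TZVP//B3LYP-D3(BJ)/def2-SVP raises the barrier, counted from the reactant at its lowest located minimum, by 1.4 kcal/mol.

What, then, are the barriers themselves? In the calculation, on the geometries optimised at B3LYP-D3(BJ)/def2-SVP, the saddle point's and those of the minima on both sides, the barrier in electronic energy above the reactant at its lowest located minimum in the gas phase comes to 1.0 kcal/mol at B3LYP-D3(BJ)/def2-SVP, 0.3 kcal/mol at B3LYP-D3(BJ)/6-31G(d), 2.0 kcal/mol at M06-2X/6-311+G(d,p) and 2.4 kcal/mol at M06-2X/def2-TZVP.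

Now the reaction energies, in the same order of levels. The step from the open ylide to the oxazole comes out with a -42.6 kcal/mol reaction energy at B3LYP-D3(BJ)/def2-SVP in the gas phase, in electronic energy, between the reactant and the product, each at its lowest located minimum. Beside it the calculation gives a -45.0 kcal/mol reaction energy at B3LYP-D3(BJ)/6-31G(d)//B3LYP-D3(BJ)/def2-SVP in the gas phase, in electronic energy, between the reactant and the product, each at its lowest located minimum. The two remaining values are a -49.0 kcal/mol reaction energy at M06-2X/6-311+G(d,p)//B3LYP-D3(BJ)/def2-SVP in the gas phase, in electronic energy, between the reactant and the product, each at its lowest located minimum and a -48.6 kcal/mol reaction energy at M06-2X/def2-TZVP//B3LYP-D3(BJ)/def2-SVP in the gas phase, in electronic energy, between the reactant and the product, each at its lowest located minimum.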